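`CO[c:4]1[cH:6][cH:7]oc(=O)[cH:2]1.C[C:1]#[CH:5]>>CO[C:4]1=[CH:6][C@H:7]2OC(=O)[C@@H:2]1[C:1](C)=[CH:5]2`

`O=c1o[cH:7][cH:6][c:4](-c2ccccc2)[cH:2]1.C[C:1]#[CH:5]>>C[C:1]1=[CH:5][C@H:7]2OC(=O)[C@@H:2]1[C:4](c1ccccc1)=[CH:6]2`

Read from left to right, both reactions drawn here are of one class: each is a Diels-Alder reaction of a 2-pyrone with an alkyne.

The single change between the two structures is the group on C4 of the pyrone: the methoxy member carries a methoxy group there, bound through its oxygen, and the phenyl member carries a phenyl ring, bound through one of its carbons. Everything else in the drawings is shared. The pyrone is a six-membered ring of five carbons and one oxygen, running C2, C4, C6, C7, the ring oxygen and a carbonyl carbon, which closes back onto C2. The partner in both reactions is propyne, whose internal carbon C1 bears a methyl group and whose terminal carbon C5 bears a hydrogen. Two bonds form in each reaction: C2-C1 and C7-C5. No connection between atoms is broken. Within the pyrone, C2-C4 and C6-C7 each drop to a single bond, and C4-C6 rises to a double bond; C1-C5 drops from a triple to a double bond. C4 forms no new bond: it stands directly next to C2, and C6 separates it from C7. Each product is a bridged bicyclic lactone with C2 and C7 as bridgeheads, linked by three two-atom bridges: C4 and C6, C1 and C5, and the ring oxygen with the carbonyl carbon. The varied group stands on the double bond C4-C6, the methyl group on the double bond C1-C5.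

The barriers are given in electronic energy, all of them at B3LYP-D3(BJ)/def2-SVP; no structure is optimised anew in the solvent model: the geometries are the gas-phase ones; a barrier means, for both members, the height above the separated molecules; a gap is called only where it is larger than 1.0 kcal/mol. The methoxy member comes to a barrier of 23.5 kcal/mol in the gas phase, the phenyl member to one of 19.5 kcal/mol: the two lie 4.0 kcal/mol apart, and the phenyl member has the lower barrier. The barriers in a conductor-like polarizable continuum model of acetonitrile are 24.5 kcal/mol for the methoxy member and 20.7 kcal/mol for the phenyl member, a gap of 3.8 kcal/mol with the phenyl member as the lower. From the gas phase to the conductor-like model of acetonitrile the methoxy member's barrier moves by +1.0 kcal/mol and the phenyl member's by +1.2 kcal/mol; the gap between the two, counted as the phenyl member's barrier less the methoxy member's, changes from -4.0 kcal/mol to -3.8 kcal/mol, by 0.2 kcal/mol. With 533 pairs of 315 reactions of this class counted, a barrier's move has a median size of 1.2 kcal/mol, a gap's move one of 0.5 kcal/mol, and eight of ten gaps move by no more than 0.9 kcal/mol; 344 of the pairs have a gap that is called in the gas phase: in the conductor-like model of acetonitrile the order is kept in 308 of these, turned round in none and too close to call in 36; this pair is among those counted. Turning to a further pair of the class, the gap in the gas phase stands for the gap in the conductor-like model of acetonitrile, give or take 0.9 kcal/mol in eight cases of ten; the barriers themselves move at least twice as far: 1.2 kcal/mol in the median against 0.5 kcal/mol; these numbers leave aside how near the continuum model comes to the truth. Worked on this pair: a move of 0.2 kcal/mol, within the allowance of 0.9 kcal/mol; and the order stands: the lower barrier is the phenyl member's in the gas phase and in the conductor-like model of acetonitrile.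

How often such an estimate holds was counted on some computed cases of the class; for further cases it may hold less often.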